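Exam question: follow the step `COC(=O)[CH-:4][S@@+:2](C)[CH2:7][C:3](c1ncco1)=[CH2:8]>>COC(=O)[C@H:4]([CH2:8][C:3](c1ncco1)=[CH2:7])[S:2]C` from its reactant end to its product end, and state the height of its barrier and the place of its transition state.

C8-C4 forms and C7-S2 breaks. In the drawing, C3-C7 rises to a double bond and C8-C3 drops to a single bond.

In the reactant `COC(=O)[CH-:4][S@@+:2](C)[CH2:7][C:3](c1ncco1)=[CH2:8]`, C4 carries one hydrogen, the ester group and a formal negative charge, and it is bonded to S2. S2 carries a formal positive charge and a methyl group, and it is also bonded to the methylene C7. C7 is bonded to C3, C3 carries the ring, and C3 is doubly bonded to the methylene end C8. The ring is five-membered, with one oxygen and one nitrogen, and it is drawn alike on both sides. In the product `COC(=O)[C@H:4]([CH2:8][C:3](c1ncco1)=[CH2:7])[S:2]C`, C4 carries its hydrogen, the ester group, S2 and now C8, and C7 is the methylene end of the double bond at C3. S2 keeps its methyl group and its bond to C4, and both atoms are drawn without formal charge. The drawing marks S2 as a stereocentre in the reactant and C4 as one in the product.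

The step drawn here, read from left to right, is a [2,3]-sigmatropic rearrangement of an allylic sulfonium or ammonium ylide.

Here the level is B3LYP-D3(BJ)/def2-SVP in the gas phase, energies are told in electronic energy and a barrier is measured from the minimum at the reactant end of the path, save where something else is named. The bond orders are of Wiberg's kind, in the IAO basis.

The atoms to watch are C8 and C4 on one side, C7 and S2 on the other: the point at 25% of the stretch of the path in which the bonds change has an electronic energy at B3LYP-D3(BJ)/def2-SVP in the gas phase of 3.3 kcal/mol above the minimum at the reactant end of the path, with 2.72 Å for C8-C4 (bond order 0.13), 2.16 Å for C7-S2 (0.56).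

Where does the transition state lie? The transition state comes at 38% of the stretch of the path in which the bonds change.

How high is the barrier? The calculation puts the climb at a 4.2 kcal/mol barrier at B3LYP-D3(BJ)/def2-SVP in the gas phase, in electronic energy, above the minimum at the reactant end of the path. Beside it stands an 11.4 kcal/mol barrier at ωB97M-V/def2-TZVP//B3LYP-D3(BJ)/def2-SVP in the gas phase, in electronic energy, above the minimum at the reactant end of the path.

Is the transition state early or late by its bond orders? At the transition state the two forming and breaking bonds stand, on average, at 33% of their change in bond order; under 40% counts as early and over 60% as late, so it is early; the per cent of the stretch measures something else, the place on the way.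

Along the path the bonds change in one stage.

The bonds to read again are C8-C4 and C7-S2: the point at 99% of the stretch of the path in which the bonds change has an electronic energy at B3LYP-D3(BJ)/def2-SVP in the gas phase of 24.2 kcal/mol below the minimum at the reactant end of the path, with 1.59 Å for C8-C4 (bond order 0.92), 2.87 Å for C7-S2 (0.05).

At 99% of that stretch the path is not yet at its end: the energy there lies 9.0 kcal/mol above the minimum at the product end of the path. The step has a -33.2 kcal/mol reaction energy at B3LYP-D3(BJ)/def2-SVP in the gas phase, in electronic energy, between the minima at the two ends of the path.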